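`CC(=O)O/[CH:4]=[CH:1]/[CH:3]=[CH2:8].C[N:6]=[O:2]`

Look at the ring of atoms in which the bonds change: C8, C3, C1, C4, O2 and N6, six reacting atoms that close up at an endo saddle point. You can read the whole step from the drawn structures. The diene `CC(=O)O/[CH:4]=[CH:1]/[CH:3]=[CH2:8]` carries an acetoxy group on C4 and ends in a methylene group at C8. Its partner is `C[N:6]=[O:2]`, a nitrogen-oxygen double bond with a methyl group on N6. What has to happen? C8-N6 forms and C4-O2 forms. C8-C3 drops to a single bond, C1-C4 drops to a single bond, and N6-O2 drops to a single bond. C3-C1 rises to a double bond. The outcome is `CC(=O)O[C@H:4]1[CH:1]=[CH:3][CH2:8][N:6](C)[O:2]1`, in which C4 bears both the acetoxy oxygen and the ring oxygen O2.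

Now the questions. How high is the climb to that saddle point? How does the number depend on the level at which you evaluate it? One convention comes before any answer: energies are given in electronic energy at B3LYP-D3(BJ)/def2-SVP in the gas phase, unless something else is named, and a barrier is counted from the separated molecules. The saddle point and the minima on both sides were optimised there, and every other level is a single point on those geometries.

Start at the geometry's own level, where the calculation finds a barrier in electronic energy above the separated molecules at B3LYP-D3(BJ)/def2-SVP in the gas phase that comes to 3.1 kcal/mol. The step as a whole comes out with a -38.4 kcal/mol reaction energy in electronic energy between the separate, relaxed molecules of the two sides at B3LYP-D3(BJ)/def2-SVP in the gas phase.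

What if you keep the name of the method and exchange only the basis set? You get a barrier in electronic energy above the separated molecules at B3LYP-D3(BJ)/6-31G(d)//B3LYP-D3(BJ)/def2-SVP in the gas phase that comes to 3.0 kcal/mol. As for the shift, going from B3LYP-D3(BJ)/def2-SVP to B3LYP-D3(BJ)/6-31G(d)//B3LYP-D3(BJ)/def2-SVP, in electronic energy in the gas phase, moves the barrier, counted from the separated molecules, by 0.1 kcal/mol, which counts as about the same.

Next in line, on the same geometries, comes a barrier in electronic energy above the separated molecules at M06-2X/6-31G(d)//B3LYP-D3(BJ)/def2-SVP in the gas phase that comes to 8.3 kcal/mol. Set against the starting value, going from B3LYP-D3(BJ)/def2-SVP to M06-2X/6-31G(d)//B3LYP-D3(BJ)/def2-SVP, in electronic energy in the gas phase, raises the barrier, counted from the separated molecules, by 5.2 kcal/mol. The reaction energy here is a -44.6 kcal/mol reaction energy in electronic energy between the separate, relaxed molecules of the two sides at M06-2X/6-31G(d)//B3LYP-D3(BJ)/def2-SVP in the gas phase.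

Then come two levels that share a method and differ in basis set. With the first of them, going from B3LYP-D3(BJ)/def2-SVP to ωB97X-D/def2-SVP//B3LYP-D3(BJ)/def2-SVP, in electronic energy in the gas phase, raises the barrier, counted from the separated molecules, by 5.3 kcal/mol. With the second, going from B3LYP-D3(BJ)/def2-SVP to ωB97X-D/6-311+G(d,p)//B3LYP-D3(BJ)/def2-SVP, in electronic energy in the gas phase, raises the barrier, counted from the separated molecules, by 7.4 kcal/mol.

One level is left. And its barrier? There you find a barrier in electronic energy above the separated molecules at ωB97M-V/def2-TZVP//B3LYP-D3(BJ)/def2-SVP in the gas phase that comes to 12.6 kcal/mol. Its reaction energy is a -39.2 kcal/mol reaction energy in electronic energy between the separate, relaxed molecules of the two sides at ωB97M-V/def2-TZVP//B3LYP-D3(BJ)/def2-SVP in the gas phase. Measured against the geometry's own level, going from B3LYP-D3(BJ)/def2-SVP to ωB97M-V/def2-TZVP//B3LYP-D3(BJ)/def2-SVP, in electronic energy in the gas phase, raises the barrier, counted from the separated molecules, by 9.5 kcal/mol.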